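Look at the bonds that have to be made and broken in `C[B:7](C)[CH2:9][C:6](c1ccccc1F)=[O:3]>>C[B:7](C)[O:3][C:6](c1ccccc1F)=[CH2:9]`: B7-O3 forms and B7-C9 breaks. As drawn, from left to right, this step is a 1,3-shift of boron from carbon to oxygen in an alpha-boryl ketone.

What is the starting molecule? It is a ketone. The carbonyl carbon C6 carries O3 by a double bond, and it also carries an ortho-fluorophenyl ring and the methylene carbon C9. C9 bears two hydrogens and the boron atom B7, and B7 carries two methyl groups as well, so boron has three bonds to carbon. Where does boron find its new partner? In the same molecule: O3 is the carbonyl oxygen, and the chain B7, C9, C6, O3 joins the boron to it through two carbons. You have one reactant and one product here, with no second molecule taking part. What happens to the two bonds in the middle and at the end of that chain? C9-C6 rises to a double bond, and C6-O3 drops to a single bond. What stays in place? The two methyl groups stay on B7. The fluorine stays on its six-membered ring, on the ring carbon next to the one that bears C6, and none of the ring's bonds stands among the bonds that change. So what is new in the product? Boron now bears O3 and its two methyl groups, O3 bridges boron and C6, and C9 is a methylene end joined to C6 by the new double bond.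

Gas phase, electronic energies, barriers from the reactant at its lowest located minimum; the geometries come from B3LYP-D3(BJ)/def2-SVP. This step's barrier is 11.4 kcal/mol at B3LYP-D3(BJ)/def2-SVP and 12.2 kcal/mol at B3LYP-D3(BJ)/def2-TZVP: it moves by +0.8 kcal/mol. That move has a median of +1.4 kcal/mol in its class (41 steps computed alike) and runs from +0.7 kcal/mol to +1.7 kcal/mol in eight of ten: this step lies inside that span. For a next step of this class computed alike: add the class's median to the barrier at B3LYP-D3(BJ)/def2-SVP and allow for 0.7 kcal/mol: in eight of ten or more of these steps the sum lay that near the barrier at B3LYP-D3(BJ)/def2-TZVP. This step's own sum, 12.8 kcal/mol, misses its barrier at B3LYP-D3(BJ)/def2-TZVP by 0.6 kcal/mol: within the allowance; taken as it is, the barrier at B3LYP-D3(BJ)/def2-SVP misses that at B3LYP-D3(BJ)/def2-TZVP by 0.8 kcal/mol; this step is one of the 41 steps counted.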